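`C/[N+:8]([O-:1])=[CH:5]/c1ccc(Cl)cc1.C/[CH:7]=[CH:9]/C=O>>C[N:8]1[O:1][C@@H:7](C)[C@H:9](C=O)[C@H:5]1c1ccc(Cl)cc1` Two bonds form between the partners, C5-C9 and O1-C7. The first partner, as drawn, is an N-methyl nitrone with a formally positive nitrogen, a formally negative oxygen and a para-chlorophenyl ring on its carbon. The second is an alkene that carries a methyl group at one end and an aldehyde group at the other. The product is a saturated ring of five atoms. In the calculation, where the path begins, the two partners lie side by side in one complex.

Atom by atom, the IAO charge, at B3LYP-D3(BJ)/def2-SVP, in e at the reactant end of the path, then at the transition state, then at the product end: C5 -0.09, 0.00, -0.01; N8 0.28, 0.14, -0.07; O1 -0.50, -0.39, -0.33; C9 -0.23, -0.27, -0.18; C7 -0.02, 0.02, 0.08. N8 is the nitrogen of the nitrone, bonded to its methyl group, to the oxygen and to the carbon that bears the aryl ring; among the labelled atoms N8 has become more negative by 0.14 e on the way to the transition state, more than any other. O1 is the terminal oxygen of the nitrone, attached in the starting structure to N8 alone, and on the way to the transition state O1 has become more positive by 0.11 e: the largest such shift among the labelled atoms. About half of the shift in charge on the labelled atoms is done by the transition state.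

Again reactant end, transition state, product end of the path: the Wiberg orders (IAO basis, at B3LYP-D3(BJ)/def2-SVP) of the bonds that change: C5-C9 0.01, 0.30, 0.92; O1-C7 0.02, 0.54, 0.92; C5-N8 1.48, 1.36, 1.00; C9-C7 1.78, 1.29, 0.98; N8-O1 1.29, 1.12, 0.96. O1-C7 joins the nitrone oxygen to the methyl-bearing alkene carbon, and C5-C9 joins the aryl-bearing carbon to the alkene carbon next to the aldehyde group; of the bonds that form or break, O1-C7, which forms, has come furthest at the transition state, 57% of its change in bond order, and C5-C9, which forms, least, 32%. The Wiberg orders of an atom's own changing bonds, summed at the reactant end of the path, then at the transition state, then at the product end: N8 (C5-N8 and N8-O1): 2.77, 2.48, 1.96, with a value at the transition state that is neither its lowest nor its highest by as much as 0.10; O1 (O1-C7 and N8-O1): 1.31, 1.66, 1.88, with a value at the transition state that is neither its lowest nor its highest by as much as 0.10. For the endo transition state, in which the aldehyde carbonyl group is s-cis to the reacting double bond beside it and the reacting atoms form a ring of five atoms, the calculation gives a barrier in electronic energy above the separated molecules at ωB97M-V/def2-TZVP//B3LYP-D3(BJ)/def2-SVP in the gas phase that comes to 8.6 kcal/mol.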